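I start with what is drawn. The reactant is `N#C[CH2:9][O:3][CH2:4][C:5]#[N:6]`, an ether with a methylene group on each side of O3. Each methylene group carries a cyano group. On one side I pick out C9 and its hydrogen H9. On the other side I pick out C4, then the cyano carbon C5, then the nitrogen N6. I count the reacting atoms round: H9, C9, O3, C4, C5, N6. That is a ring of six atoms.

Now the bonds. N6-H9 forms. C9-H9 breaks. O3-C4 breaks. C9-O3 rises to a double bond. C4-C5 rises to a double bond. The triple bond C5-N6 is drawn double in the product. Two fragments come out: `N#C[CH:9]=[O:3]`, which keeps the untouched cyano group, and `C=C=N`, which carries H9 on nitrogen.

What would one expect with nothing but these drawings? The forecaster reasoned that the cyano group on C9 should make H9 easier to release. It thought the nitrile nitrogen would be a poor acceptor for hydrogen and that the cumulene product would cost energy. The forecaster argued that the barrier should therefore stand above that of an ordinary thermal six-centre fragmentation. On the sequence, the forecaster expected the hydrogen transfer to lead, since N6 would have to be engaged before the ether bond could let go. It guessed that C9-H9 would change before O3-C4. The forecaster judged that the heavy-atom bond would still be largely intact at the saddle, so the transition state should be central. It expected one continuous passage with no intermediate on the way.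

I need conventions before I walk the path. On bonding, charges are IAO charges and bond orders are Wiberg bond orders in the IAO basis. On energies, what follows is electronic energy at B3LYP-D3(BJ)/def2-SVP in the gas phase wherever nothing else is named, with each barrier counted from the minimum at the reactant end of the path.

I begin at the reactant end. I want to know where H9 stands relative to N6 and to C9, and what O3-C4 looks like. The calculation gives this much: 2% into the stretch of the path in which the bonds change, the electronic energy at B3LYP-D3(BJ)/def2-SVP in the gas phase stands at 17.9 kcal/mol above the minimum at the reactant end of the path; N6-H9 is 1.82 Å long (bond order 0.06), C9-H9 is 1.11 Å long (0.86), O3-C4 is 1.48 Å long (0.92).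

Next I ask where the top is. According to the calculation, the transition state lies at 52% of the stretch of the path in which the bonds change. The climb to it comes out as a barrier of 53.7 kcal/mol in electronic energy above the minimum at the reactant end of the path at B3LYP-D3(BJ)/def2-SVP in the gas phase. A single-point energy on the same geometry gives a barrier of 64.0 kcal/mol in electronic energy above the minimum at the reactant end of the path at ωB97M-V/def2-TZVP//B3LYP-D3(BJ)/def2-SVP in the gas phase. On the height: the blind forecast of 47.0 kcal/mol for the barrier in electronic energy above the minimum at the reactant end of the path at B3LYP-D3(BJ)/def2-SVP in the gas phase came out 6.7 kcal/mol too low.

Now I step past the top. I look at the same three bonds again, and at who holds H9. In the calculation, 74% into the stretch of the path in which the bonds change, the electronic energy at B3LYP-D3(BJ)/def2-SVP in the gas phase stands at 47.1 kcal/mol above the minimum at the reactant end of the path; N6-H9 is 1.07 Å long (bond order 0.78), C9-H9 is 1.85 Å long (0.09), O3-C4 is 2.09 Å long (0.19).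

How do the hydrogen's arrival and the ether cleavage relate? The calculation says that along the path N6-H9 and O3-C4 change together. On the sequence: the blind forecast that C9-H9 would change before O3-C4 along the path has the numbers leaning its way: past the top they put C9-H9 ahead, though not by enough on every measure for a firm call. On the number of stages: the forecast that the path would run in one stage holds: along the path the bonds change in one stage. On the place of the saddle: the forecast that the transition state would be central does not hold: judged by how far the bond changes have come, the transition state is late.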